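At the reactant end of the path stands `C/[CH:6]=[C:8](\[C:9](N)=N\N)[NH2:2]`. C8 is drawn with a double bond to C6, and it carries two groups: the amino nitrogen N2 and the carbon C9. C9 in turn holds an amino group of its own and a double bond to a nitrogen that bears a further amino group. C6 carries a methyl group and one hydrogen.

What has to happen to reach `C[CH:6](/[C:9](N)=N/N)[C-:8]=[NH2+:2]`? In the product C9 is attached to C6. The bond C9-C6 forms and the bond C9-C8 breaks, so the whole group on C9 moves from one carbon to its neighbour. The three atoms C6, C8 and C9 make up the ring of the transition state. In the drawn product, C8-C6 drops to a single bond and C8-N2 rises to a double bond. C8 is left with only two neighbours and a formal negative charge, and N2 bears a formal positive charge.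

Three questions are open. Does the group on C9 let go of C8 while it takes hold of C6, or does one of these changes run in front of the other? Where on the path does the transition state lie? How high is the barrier?

Two conventions come before any number. On the energies, barriers are counted from the minimum at the reactant end of the path; unless something else is named they are given in electronic energy, in the gas phase, at B3LYP-D3(BJ)/def2-SVP. On the bonds, by bond order is meant the Wiberg bond order in the IAO basis, by charge the IAO charge.

Where do the two bonds of C9 stand at the start of the stretch? The calculation gives that at 1% of the stretch of the path in which the bonds change the electronic energy at B3LYP-D3(BJ)/def2-SVP in the gas phase is 37.2 kcal/mol above the minimum at the reactant end of the path, with C9-C6 at 2.23 Å (bond order 0.06), C9-C8 at 1.50 Å (0.97).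

The next thing to look at is the top of the path. Where is it? By the calculation, the transition state lies at 46% of the stretch of the path in which the bonds change, and judged by how far the bond changes have come, the transition state is central.

How high is that top? The calculation gives a barrier of 67.2 kcal/mol in electronic energy above the minimum at the reactant end of the path at B3LYP-D3(BJ)/def2-SVP in the gas phase. With the second method on the same geometry it gives a barrier of 67.1 kcal/mol in electronic energy above the minimum at the reactant end of the path at ωB97M-V/def2-TZVP//B3LYP-D3(BJ)/def2-SVP in the gas phase.

Beyond the top, the two distances from C9 are again the thing to watch, now on the way to the product. The calculation finds that at 74% of the stretch of the path in which the bonds change the electronic energy at B3LYP-D3(BJ)/def2-SVP in the gas phase is 57.1 kcal/mol above the minimum at the reactant end of the path, with C9-C6 at 1.58 Å (bond order 0.83), C9-C8 at 1.88 Å (0.28).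

There remains the question of sequence for the two bonds of C9. Each has a point at which it can be caught midway. In the calculation C9-C6 reaches half of its change at 42% of the stretch of the path in which the bonds change, while C9-C8 reaches half of its change at 61% of that stretch. As for the sequence, along the path C9-C6 changes before C9-C8.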